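Let us start with what is drawn on the board. The two reactants are `COC1=CC(=O)[C@@H]1C`, the methoxy member, and `CC(C)C1=CC(=O)[C@H]1C`, the isopropyl member. Both are drawn with a four-membered ring that carries a carbonyl group and a methyl group. The labelled reaction of the methoxy member is `CO[C:1]1=[CH:2][C:9](=O)[C@@H:8]1C>>CO/[C:1]([CH:2]=[C:9]=O)=[CH:8]/C`, and the isopropyl member carries the same labels. We read C9 as the carbonyl carbon and C8 as the ring carbon with the methyl group. C2 is the carbon with one hydrogen, between C9 and C1. The varied group stands on C1, which is double-bonded to C2 and singly bonded to C8. In this step C9-C8 breaks, C9-C2 rises to a double bond, C1-C8 rises to a double bond, and C2-C1 drops to a single bond. The varied group therefore stands on a reacting atom. That atom is a neighbour of C8 and lies on neither end of the breaking bond.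

The forecaster reasoned that the methoxy group on C1 would be conjugated through the C1-C2 double bond with the carbonyl at C9. It expected this donor interaction to stabilize the reactant. The forecaster thought this interaction would weaken as the ring opens. It reasoned that the methoxy group would stabilize the starting point more than the transition state. The forecaster assumed the isopropyl group would leave the barrier near that of the parent ring. The forecaster concluded that the isopropyl member would have the lower barrier, and it guessed a figure for the gap as well.

Unless something else is named, an energy here is an electronic energy at ωB97M-V/def2-TZVP on geometries from B3LYP-D3(BJ)/def2-SVP in the gas phase, and a barrier is counted from the reactant at its lowest located minimum. The blind forecast that the isopropyl member would have the lower barrier does not hold: the barrier in electronic energy above the reactant at its lowest located minimum at ωB97M-V/def2-TZVP//B3LYP-D3(BJ)/def2-SVP in the gas phase for the isopropyl member, 33.0 kcal/mol, is higher than that for the methoxy member, 30.6 kcal/mol. As for the size of the gap, the blind forecast of 2.0 kcal/mol for the gap by which the isopropyl member would lie below the other, both barriers taken in electronic energy above the reactant at its lowest located minimum at ωB97M-V/def2-TZVP//B3LYP-D3(BJ)/def2-SVP in the gas phase, came out 4.4 kcal/mol too large. Going from the methoxy member to the isopropyl member, the barrier in electronic energy above the reactant at its lowest located minimum at ωB97M-V/def2-TZVP//B3LYP-D3(BJ)/def2-SVP in the gas phase of the isopropyl member lies 2.4 kcal/mol above that of the methoxy member.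

Now we look at each transition state. The varied group stands next to C8, and the bond to ask about is C9-C8. We take that bond by its length, and C9-C8 at the transition state of the methoxy member, 2.16 Å, is longer than that bond at the transition state of the isopropyl member, 2.11 Å. A length is one view of a breaking bond, and bond order gives another. The bond orders are of Wiberg's kind, in the IAO basis, at B3LYP-D3(BJ)/def2-SVP. On that count, the share of its change in bond order that C9-C8 has made at the transition state of the methoxy member, 61%, and that at the transition state of the isopropyl member, 58%, are about the same.

Where does each saddle point sit along the step? The transition state of the methoxy member is late, and the transition state of the isopropyl member is central.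

Now the end of the step. The ring has opened to a chain, `C/C=C(\C=C=O)OC` for the methoxy member and `C/C=C(\C=C=O)C(C)C` for the isopropyl member. Setting each chain against its ring, the reaction energy in electronic energy between the separate, relaxed molecules of the two sides at ωB97M-V/def2-TZVP//B3LYP-D3(BJ)/def2-SVP in the gas phase for the isopropyl member, 1.9 kcal/mol, is lower than that for the methoxy member, 4.8 kcal/mol.

Finally we set the two barriers side by side once more, and the barrier in electronic energy above the reactant at its lowest located minimum at B3LYP-D3(BJ)/def2-SVP in the gas phase for the isopropyl member, 29.9 kcal/mol, is higher than that for the methoxy member, 27.3 kcal/mol.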